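Notes to self, reading the drawing: `C=CC[N+:9](=[CH2:7])[O-:1].C[Se][CH:8]=[CH2:2]>>C=CC[N:9]1[CH2:7][C@H:8]([Se]C)[CH2:2][O:1]1`. On the left is `C=CC[N+:9](=[CH2:7])[O-:1]`: N9 carries an allyl group and a formal plus charge, O1 sits on N9 with a formal minus charge, and N9 is double-bonded to the methylene carbon C7. On the right is methyl vinyl selenide, `[CH2:2]=[CH:8][Se]C`: C8 carries the methylseleno group and one hydrogen, and it is double-bonded to the methylene end C2. As drawn, from left to right, this step is a 1,3-dipolar cycloaddition of a nitrone to an alkene.

Two bonds form. C7-C8 forms, joining the methylene carbon of the nitrone to the carbon with selenium on it. O1-C2 forms, joining the oxygen to the methylene end of the alkene. C7-N9 drops to a single bond, and so does C8-C2. The product, `C=CC[N:9]1[CH2:7][C@H:8]([Se]C)[CH2:2][O:1]1`, is neutral and has a new five-membered ring holding one nitrogen and one oxygen side by side. In it, O1 now bears C2 and C8 is a stereocentre, drawn as one configuration, bearing the methylseleno group.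

Measured from the separated molecules, the two barriers share one level, B3LYP-D3(BJ)/def2-SVP in the gas phase, which also gave geometries and harmonic frequencies; in this class two molecules meet at the saddle point. The energy that vibrations keep at absolute zero, the zero-point energy, differs between starting point and saddle point: that difference is added to the electronic barrier. In electronic energy the barrier is 10.2 kcal/mol, with zero-point energy 11.8 kcal/mol: this step's correction comes to +1.6 kcal/mol. +1.6 kcal/mol is the median correction over 319 of the class's steps, and +1.2 kcal/mol to +1.9 kcal/mol holds four in five of them; the step told here lies inside that range. A margin of 0.4 kcal/mol around the electronic barrier plus 1.6 kcal/mol took in at least four in five of these steps: keep it for a further step. 10.2 kcal/mol plus 1.6 kcal/mol makes 11.8 kcal/mol; computed: 11.8 kcal/mol; the gap, 0.0 kcal/mol, lies inside the margin. The transition state computed for this step is the exo one.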